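`CC[N+:3](=[CH2:1])[O-:5].CC/[CH:2]=[N:6]/C`

Five atoms make the ring in which the bonds change: C1, N3, O5, C2 and N6. I write the step down and walk round it: `CC[N+:3](=[CH2:1])[O-:5].CC/[CH:2]=[N:6]/C>>CC[N:3]1[CH2:1][N:6](C)[C@H:2](CC)[O:5]1`. As drawn, from left to right, this step is a 1,3-dipolar cycloaddition of a nitrone to an imine.

I read the left side. C1 is a methylene end, double-bonded to N3. N3 carries the formal plus charge and an ethyl group, and it is bonded to O5, which carries the formal minus charge. In the partner, C2 bears an ethyl group and is double-bonded to N6, and N6 bears a methyl group. Now I pair the ends. C1-N6 is a new bond. O5-C2 is a new bond. So two bonds form. C1-N3 drops to a single bond. N6-C2 drops to a single bond. The product ring holds the same five atoms. The transition state is the exo one.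

Now the questions. How high is the climb to that saddle point? From which starting point do I count it? Does the figure stay put when I change the level? I take them in turn.

The level is ωB97M-V/def2-TZVP//B3LYP-D3(BJ)/def2-SVP in the gas phase, the energies are given in electronic energy and a barrier is counted from the separated molecules, unless something else is named. The calculation gives this saddle point a 10.3 kcal/mol barrier at ωB97M-V/def2-TZVP//B3LYP-D3(BJ)/def2-SVP in the gas phase, in electronic energy, above the separated molecules.

Next, the starting point. The two partners also form a complex, the minimum at the reactant end of the path. That minimum is a starting point of its own. The same saddle point has a 15.5 kcal/mol barrier at ωB97M-V/def2-TZVP//B3LYP-D3(BJ)/def2-SVP in the gas phase, in electronic energy, above the complex of the two partners.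

I set the two zeros side by side at the level of the geometries. There, counted from the complex of the two partners the barrier in electronic energy at B3LYP-D3(BJ)/def2-SVP in the gas phase is 6.7 kcal/mol higher than counted from the separated molecules. One caution: in a basis of this size each partner borrows the other's basis functions once the two are close, which lowers the complex and the transition state by a few kcal/mol against the separated molecules (basis-set superposition).

Now I hold the geometries fixed and swap the level. With the saddle point and the minima on both sides kept as optimised at B3LYP-D3(BJ)/def2-SVP, the barrier in electronic energy above the separated molecules in the gas phase comes to 6.7 kcal/mol at B3LYP-D3(BJ)/def2-SVP, 13.7 kcal/mol at B3LYP/6-31G(d), 6.3 kcal/mol at B3LYP-D3(BJ)/6-31G(d) and 10.3 kcal/mol at ωB97M-V/def2-TZVP. I take the shifts one at a time. Set against B3LYP-D3(BJ)/def2-SVP, B3LYP/6-31G(d)//B3LYP-D3(BJ)/def2-SVP raises the barrier, counted from the separated molecules, by 7.0 kcal/mol; both barriers are in electronic energy in the gas phase. Then the other one. Set against B3LYP-D3(BJ)/def2-SVP, B3LYP-D3(BJ)/6-31G(d)//B3LYP-D3(BJ)/def2-SVP moves the barrier, counted from the separated molecules, by 0.4 kcal/mol: the two values count as about the same; both barriers are in electronic energy in the gas phase.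

Where does the step lead? The path has a -15.4 kcal/mol reaction energy at B3LYP-D3(BJ)/def2-SVP in the gas phase, in electronic energy, between the minima at the two ends of the path. The step has a -20.2 kcal/mol reaction energy at ωB97M-V/def2-TZVP//B3LYP-D3(BJ)/def2-SVP in the gas phase, in electronic energy, between the minima at the two ends of the path.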